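`C[N:9]([O:6][CH2:4]C)[C:7](N)=O`

C4-N9 has to be made and C4-O6 has to be broken in `C[N:9]([O:6][CH2:4]C)[C:7](N)=O>>C[N+:9]([O-:6])([C:7](N)=O)[CH2:4]C`. A carbon-nitrogen bond forms and a carbon-oxygen bond breaks: this pattern the step shares with the other members of its class, steps that start from one molecule, all from two public data sets, all recomputed at one level. The class takes in which changing bonds share an atom and leaves out all else in a structure; in size the members go up to 10 non-hydrogen atoms. The reactant is an open-chain molecule of eight non-hydrogen atoms, with no formal charge on any atom. Its nitrogen N9 carries three groups: a methyl group, the oxygen O6 and the carbonyl carbon C7. O6 has two bonds, one to N9 and one to C4. C4 is a methylene carbon that bears two hydrogens and a methyl group, and with O6 it completes an ethoxy group on N9. C7 holds a double bond to the carbonyl oxygen and a single bond to an amino group, and N9, C7 and the amino nitrogen make up a urea unit. In the one step drawn, C4-O6 breaks and C4-N9 forms, and C4 is the atom that these two bonds share. The product is one molecule with the same eight non-hydrogen atoms, and it holds no ring. Its new bond puts the ethyl group on N9, which now bears that group, the methyl group, O6 and C7, along with a formal positive charge. O6 now has a single bond, to N9, and a formal negative charge. The two formal charges stand on neighbouring atoms, and the molecule has no net charge. Both barriers count from the minimum at the reactant end of the path, at B3LYP-D3(BJ)/def2-SVP, with geometries and harmonic frequencies of that level, as an ideal gas at 298.15 K and 1 atm; in this class one molecule passes through the saddle point. To reach a free energy of activation the electronic barrier is corrected for zero-point energy, for thermal enthalpy and, through minus the temperature times its change, for entropy. This step has an electronic barrier of 79.0 kcal/mol; in free energy it stands at 76.6 kcal/mol: a correction of -2.4 kcal/mol. By itself the entropy term is -0.1 kcal/mol: on one molecule's way to the saddle point, translation and nearly all rotation stay as they were. Four in five of 111 counted steps of the class show a correction from -2.4 kcal/mol to -0.5 kcal/mol, median -1.6 kcal/mol; this step's correction lies at the lower end of that range. A margin of 1.1 kcal/mol around the electronic barrier less 1.6 kcal/mol took in at least four in five of these steps: keep it for a further step. The rule's answer for this step is 77.4 kcal/mol, the calculated barrier 76.6 kcal/mol; they part by 0.8 kcal/mol: inside the margin.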